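The first reaction is drawn as `C=[C:9]([N:8]=O)[C:1](=C)[O:6]C>>C[O:6][N:8]=O.C=[C:9]=[C:1]=C`. The second reaction is drawn as `CN(C)[NH:2]/[N:10]=[CH:4]\[CH2:5]C>>C[CH3:5].CN(C)[N:2]=[N+:10]=[CH-:4]`. Both drawings carry labels on the reacting atoms, and every bond named by its labels below is one that changes.

The first reaction starts from one open-chain molecule, a diene of four carbons in a row. The two inner carbons are C9 and C1, joined by a single bond, and each carries a methylene end through a double bond. C9 bears a nitroso group through N8, a nitrogen doubly bonded to its oxygen. C1 bears a methoxy group through O6, and the methyl group stays bound to that oxygen throughout. The two substituents stand on neighbouring carbons, and O6 and N8 are three bonds apart along the path O6, C1, C9, N8. All seven hydrogens of the molecule sit on carbon, four on the methylene ends and three on the methyl group, and none of them stands at a bond that changes. No atom in the reactant or in either product carries a formal charge.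

Four bonds change in this reaction. O6-N8 forms, a bond between two atoms that the reactant keeps apart. C9-N8 breaks, which takes the nitroso group off the carbon chain. C1-O6 breaks, which takes the methoxy group off it as well. C1-C9 rises to a double bond. The reacting atoms form a ring of four atoms at the transition state, running from C1 through O6 and N8 to C9 and back to C1. The oxygen of the nitroso group stays doubly bonded to N8 at the start and at the end. The two methylene ends keep their double bonds to C9 and C1. What stands at the end is two molecules. One is methyl nitrite, in which the methyl group, O6, N8 and the terminal oxygen make one short chain. The other is butatriene, in which the four carbons of the diene stand in a row, joined by three double bonds and bare of substituents. The level is ωB97M-V/def2-TZVP on geometries from B3LYP-D3(BJ)/def2-SVP in the gas phase throughout; each barrier is counted from the minimum at the reactant end of the path. Zero-point and thermal terms come from a frequency calculation at B3LYP-D3(BJ)/def2-SVP, at 298.15 K. For the first reaction, in kcal/mol: 88.3 in electronic energy, 84.2 with zero-point energy, 84.8 as an enthalpy, 83.4 as a free energy (harmonic, 1 atm), 83.6 as a free energy (low modes after Grimme, 1 M).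

The second reaction also starts from one open-chain molecule, this one built on three nitrogens in a row. At one end stands a dimethylamino nitrogen with its two methyl groups. That nitrogen is bonded to N2, which carries H2. N2 is joined to N10 by a single bond, and N10 is doubly bonded to C4. C4 carries one hydrogen and an ethyl group, and the methylene carbon of that ethyl group is C5. N2 and C5 are three bonds apart along the path N2, N10, C4, C5. Thirteen hydrogens stand on the drawing, twelve of them on carbon, with H2 the one on nitrogen.

Four bonds change here as well. C5-H2 forms, which joins a hydrogen from one end of that path to the carbon at its other end. C5-C4 breaks, which takes the ethyl group off the chain. N2-H2 breaks, which leaves N2 with no hydrogen. N2-N10 rises to a double bond. The dimethylamino nitrogen and its two methyl groups stay bonded to N2 at the start and at the end. The ethyl group and H2 leave as ethane. The other product is a chain of the dimethylamino nitrogen, N2, N10 and C4, with N2 doubly bonded to N10 and N10 doubly bonded to C4. As drawn, N10 bears a formal plus charge and C4 a formal minus charge, and C4 keeps its single hydrogen. The second reaction's barrier in kcal/mol: electronic energy 89.3; with zero-point energy 83.1; enthalpy 83.5; free energy (harmonic, 1 atm) 82.2; free energy (low modes after Grimme, 1 M) 82.6.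

Side by side, as drawn, one or more of the bonds that form or break in the second reaction end at a hydrogen atom, in the first reaction none does; both start from one molecule and end as more than one; the two are paired because their electronic barriers lie within 5.0 kcal/mol, their heavy atoms within three, they share no molecule and are not of one class. The two drawings share their bookkeeping of bonds: in each, one bond forms, two break and one rises to a double bond. In each, an atom moves between two atoms of the chain and leaves with a small product, and the other product is a chain of cumulated double bonds. Each reactant counts eight atoms other than hydrogen, and five of these are carbon. The remaining three are one nitrogen and two oxygens in the first reaction and three nitrogens in the second reaction. The atom that moves is an oxygen in the first reaction and a hydrogen in the second reaction. In the first reaction both bonds that break run from a chain carbon to a nitrogen or an oxygen; in the second reaction one runs between two carbons and the other from nitrogen to hydrogen. The cumulated chain is all carbon in the first reaction and carries formal charges on nitrogen and carbon in the second reaction. Ethane, the small product of the second reaction, is a saturated hydrocarbon, and methyl nitrite, the small product of the first reaction, carries both nitrogen and oxygen. A move of the standard state from 1 atm to 1 M changes neither free-energy barrier: one species goes in and one saddle point comes out in each reaction. What is left of the last step once the standard state is set aside, +0.2 in the first reaction and +0.4 kcal/mol in the second, is the low modes' treatment after Grimme. The two barriers lie within 1.0 kcal/mol of each other at both ends of the series, in electronic energy and in free energy (low modes after Grimme, 1 M). Zero-point energy gives +2.1, the step to enthalpy +0.2, the step to free energy -0.1 and the last step -0.2 kcal/mol to the first reaction's barrier less the second's: in sum +2.0 kcal/mol, from -1.0 kcal/mol in electronic energy to +1.0 kcal/mol in free energy (low modes after Grimme, 1 M); a plus raises the first reaction's barrier against the second's. The largest of the four parts is that of zero-point energy; that step leads in 81 of every 100 pairs of this kind (a hydrogen at the changing bonds in one reaction alone; both from one molecule to more than one) drawn as this one is, computed alike, in which one step leads at all. Adding zero-point energy moves the second reaction's barrier by -6.2 and the first reaction's by -4.1 kcal/mol: the second reaction's step is the lower by 2.1 kcal/mol.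

In the second reaction N2-H2 sits on the middle nitrogen of the three-nitrogen chain, between the dimethylamino nitrogen and N10, and it breaks. In the calculation, above 2,500 cm-1 the first reaction has seven modes in the reactant and seven at the saddle point, the second thirteen and twelve; in both the first count equals the number of bonds to hydrogen atoms; in the second reaction one bond to hydrogen breaks, N2-H2, and one such mode is missing at the saddle point; in the first reaction none breaks and none is missing. Across the bonds to hydrogen on both chains, and across everything else, the modes above 2,500 cm-1 move the first reaction's barrier by -0.8 and the second's by -4.9 kcal/mol: the second reaction's part is the lower by 4.1 kcal/mol; all other modes together move the first's by -3.3 and the second's by -1.3 kcal/mol. For the nitroso diene and the three-nitrogen chain, as in 82 of 100 pairs of this kind, the reaction with a hydrogen among the atoms whose bonds form or break has the lower zero-point step; this share is counted over all pairs of the kind, and asks only which zero-point step is the lower. Stretches of bonds to hydrogen make up the modes above 2,500 cm-1; the second reaction's saddle point has one such stretch fewer than the reactant, that of the bond to hydrogen that breaks, and that stretch's zero-point energy comes off the barrier; all other modes together take back 2.0 kcal/mol of the 4.1 kcal/mol that the modes above 2,500 cm-1 put between the two zero-point steps.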